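The groups on the reacting atoms can be read from the drawing: `O=[C:3]=[CH:7]F.C1[CH:4]=[CH:1]1>>O=[C:3]1[C@H:7](F)[C@H:1]2C[C@@H:4]12`. The step drawn here, read from left to right, is a [2+2] cycloaddition of a ketene with an alkene to a cyclobutanone.

What is the left-hand molecule? It is fluoroketene. Oxygen is doubly bonded to C3, and C3 is doubly bonded to C7. C3 bears nothing beyond these two double bonds. C7 bears one fluorine and one hydrogen, so the fluorine stands directly on a reacting atom.

What is its partner? It is cyclopropene, a three-membered ring of C1, C4 and one unlabelled methylene carbon. C1 and C4 are joined by the ring's double bond. Each of them bears one hydrogen and is also bonded to the methylene carbon, which is the group next to both reacting atoms. The ring has no other substituent.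

Which atoms become bonded? C7 bonds to C1, and C3 bonds to C4. Thus C7-C1 forms and C3-C4 forms, and these two new bonds join the molecules at both ends of each reacting double bond.

What becomes of those double bonds? C7-C3 drops to a single bond, and C4-C1 drops to a single bond. The double bond from C3 to oxygen is drawn on both sides of the arrow.

What is new in the product? A four-membered ring of C3, C7, C1 and C4 now exists, and it shares C4-C1 with the three-membered ring. C3 is a ring ketone carbon, C7 bears fluorine and hydrogen, and C1 and C4 each bear one hydrogen. The configurations at C7, C1 and C4 are drawn as defined.

Both barriers count from the separated molecules, at B3LYP-D3(BJ)/def2-SVP in the gas phase, with geometries and harmonic frequencies of that level; in this class two molecules meet at the saddle point. Added here is the change in zero-point energy, the energy that a molecule's vibrations keep even at absolute zero. A correction of +1.5 kcal/mol leads from 4.7 kcal/mol in electronic energy to 6.2 kcal/mol with zero-point energy. 86 reactions of the class are counted: their median correction is +1.4 kcal/mol, and four of five run from +0.9 kcal/mol to +1.9 kcal/mol. A margin of 0.5 kcal/mol around the electronic barrier plus 1.4 kcal/mol took in at least four in five of these reactions: keep it for a further reaction. Here: 6.1 kcal/mol by the sum, 6.2 kcal/mol by the calculation: 0.1 kcal/mol apart, inside the margin.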